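Take a pencil and look at the drawing, and let us see what sits on the reacting atoms. Here is the methyl member as drawn: `CC[C:9]#[N+:1][N-:7]c1ccccc1.C[C:2]#[CH:5]>>CC[c:9]1[n:1][n:7](-c2ccccc2)[c:2](C)[cH:5]1`.

On one side you have `CC[C:9]#[N+:1][N-:7]c1ccccc1`. C9 carries an ethyl group, N7 carries a phenyl ring, and N1 stands between them, bound to C9 by a triple bond and to N7 by a single bond. The formal positive charge is on N1, the formal negative charge on N7. Follow the chain C9, N1, N7 with your finger: its two ends are the atoms that take up the new bonds. On the other side you have the alkyne `C[C:2]#[CH:5]`, where C2 carries the methyl group and C5 carries a hydrogen.

Which bonds must form? Two of them, C9-C5 and N7-C2, and nothing drawn breaks. The product `CC[c:9]1[cH:5][c:2](C)[n:7](-c2ccccc2)[n:1]1` has a five-membered ring with two adjacent nitrogens. Count where its ring atoms come from: two from the alkyne, three from the other partner. Now note how the partners are joined in all four members. The group on C2 ends up on the ring carbon right beside N7, the nitrogen with the phenyl ring, and C5 keeps its hydrogen.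

What changes from member to member? One thing: the group on C2, the very carbon that takes up N7. The ethyl group on C9, the phenyl ring on N7 and the hydrogen on C5 stay in all four. The methoxy member has the alkyne `C#COC`, the hydroxymethyl member has `C#CCO`, and the methylthio member has `C#CSC`. Their products carry the group along: `CCc1cc(OC)n(-c2ccccc2)n1`, `CCc1cc(CO)n(-c2ccccc2)n1` and `CCc1cc(SC)n(-c2ccccc2)n1`.

You can sort the members by the atom bound straight to C2. In the methyl and hydroxymethyl members that atom is a carbon, and in the hydroxymethyl member this carbon bears an oxygen of its own. In the methoxy member the atom on C2 is an oxygen, in the methylthio member a sulfur, and each of these two carries a methyl group in turn. So two members put a carbon on C2 and two put a heteroatom there, right on a reacting atom.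

That leaves two questions open. How high is the barrier in each member? And which other quantity moves from member to member along with it: the reaction energy, a distance, a charge?

Time to bring in energies. Unless something else is named, barriers are counted from the separated molecules and given in electronic energy, in the gas phase, at ωB97M-V/def2-TZVP//B3LYP-D3(BJ)/def2-SVP.

How high, then? Computed, the climb comes out in rising order of the barrier in electronic energy above the separated molecules at ωB97M-V/def2-TZVP//B3LYP-D3(BJ)/def2-SVP in the gas phase: the hydroxymethyl member, 2.0 kcal/mol; the methylthio member, 5.4 kcal/mol; the methoxy member, 7.0 kcal/mol, and the methyl member, 7.4 kcal/mol, about the same. The series covers a range of 5.4 kcal/mol between the lowest and the highest value of the barrier in electronic energy above the separated molecules at ωB97M-V/def2-TZVP//B3LYP-D3(BJ)/def2-SVP in the gas phase in the series.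

Now take one quantity at a time, beginning with the whole step, from the separate partners to the finished ring. Over that step you find the members in rising order of the reaction energy in electronic energy between the separate, relaxed molecules of the two sides at ωB97M-V/def2-TZVP//B3LYP-D3(BJ)/def2-SVP in the gas phase: the methoxy member, -116.1 kcal/mol; the hydroxymethyl member, -110.2 kcal/mol; the methylthio member, -107.1 kcal/mol, and the methyl member, -106.8 kcal/mol, about the same.

Does the reaction energy go along with the barrier here?

Among the four members, in two of the four pairs that differ in both, the lower barrier in electronic energy above the separated molecules at ωB97M-V/def2-TZVP//B3LYP-D3(BJ)/def2-SVP in the gas phase goes with the lower reaction energy between the separate, relaxed molecules of the two sides, in the other two with the higher: the two do not go one way together; in one further pair the barrier differs though the reaction energy does not.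

Turn now to the saddle point itself. The bond orders are of Wiberg's kind, in the IAO basis and the charges are IAO charges, at B3LYP-D3(BJ)/def2-SVP. Where on the path does it sit? The transition state is early in all four members.

Look at the new bond on the carbon with the group. How long is N7-C2 at that point? In rising order of the length of N7-C2 at the transition state: the methoxy member, 2.42 Å; the methyl member, 2.62 Å; the methylthio member, 2.67 Å, and the hydroxymethyl member, 2.68 Å, about the same.

And does that distance go along with the barrier?

Among the four members, in every pair that differs in both, the lower barrier in electronic energy above the separated molecules at ωB97M-V/def2-TZVP//B3LYP-D3(BJ)/def2-SVP in the gas phase goes with the longer N7-C2 distance at the transition state; in one further pair the barrier differs though that distance does not.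

Next comes the other new bond, C9-C5, at the hydrogen-bearing end of the alkyne. How long is it? In rising order of the length of C9-C5 at the transition state: the hydroxymethyl member, 2.21 Å; the methylthio member, 2.25 Å, and the methyl member, 2.27 Å, about the same; the methoxy member, 2.41 Å.

Now take a single member, the one with the oxygen on C2, and set its two new bonds against each other. At the transition state of the methoxy member, C9-C5 and N7-C2 are about equally far along.

Then the charges, atom by atom, at that same point. What does C9, the carbon with the ethyl group, carry? In rising order of the charge on C9 at the transition state: the methoxy member, 0.06 e, and the methylthio member, 0.06 e, and the methyl member, 0.07 e, about the same; the hydroxymethyl member, 0.10 e.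

Move on to the hydrogen-bearing carbon of the alkyne. There you meet a charge of -0.27 e on C5 at the transition state of the methyl member and a charge of -0.27 e on C5 at the transition state of the methylthio member. Beside them stand a charge of -0.25 e on C5 at the transition state of the hydroxymethyl member and a charge of -0.36 e on C5 at the transition state of the methoxy member.

That leaves C2, the carbon bound straight to the group that varies. What does it carry? In rising order of the charge on C2 at the transition state: the methylthio member, -0.20 e; the hydroxymethyl member, -0.02 e; the methyl member, 0.01 e; the methoxy member, 0.16 e.

Does that charge go along with the barrier?

Among the four members, in four of the five pairs that differ in both, the lower barrier in electronic energy above the separated molecules at ωB97M-V/def2-TZVP//B3LYP-D3(BJ)/def2-SVP in the gas phase goes with the more negative charge on C2 at the transition state, in the other one with the more positive.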